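Exam question: how far along its path does the saddle point of this step lie, and where does that place the step among its like?

The groups at the reacting atoms can be read off the reaction as drawn, `[CH:8]#[N+:7][CH2-:2].C/[N:1]=[CH:4]/CC(F)F>>C[N:1]1[CH2:2][N:7]=[CH:8][C@H:4]1CC(F)F`. The partner `[CH:8]#[N+:7][CH2-:2]` is a chain of three heavy atoms, C8, N7 and C2, with hydrogen as its sole substituent. C8 bears one hydrogen and is triply bonded to N7. N7 carries a formal positive charge and bears no group beyond its two chain neighbours. C2 carries a formal negative charge and is a methylene end. The partner `C/[N:1]=[CH:4]/CC(F)F` has its reacting double bond between N1 and C4. A methyl group sits on N1. C4 bears one hydrogen and a side chain: a methylene group stands next to C4, and beyond it a carbon with two fluorines and one hydrogen. The fluorines therefore sit on the second carbon out from C4, on none of the reacting atoms.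

As drawn, from left to right, this step is a 1,3-dipolar cycloaddition of a nitrile ylide to an imine.

Two bonds form in this step. C8-C4 forms between the hydrogen-bearing end of the ylide and the imine carbon. C2-N1 forms between the methylene end of the ylide and the imine nitrogen. No bond breaks as drawn, and C4-N1 drops to a single bond. The product `C[N:1]1[CH2:2][N:7]=[CH:8][C@H:4]1CC(F)F` has five ring atoms, in the order N1, C2, N7, C8, C4. The methyl group stays on N1, now a ring nitrogen bonded to three carbons. The side chain stays on C4, which now has four neighbours and is drawn with one defined configuration. C2 is now a methylene group between two ring nitrogens. C8 keeps its hydrogen and is doubly bonded to N7. The formal charges of N7 and C2 are gone in the product, which is drawn as a neutral molecule.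

Energies are electronic, at B3LYP-D3(BJ)/def2-SVP in the gas phase, counted from the complex of the two partners; how far a bond has come means the share made of its change in Wiberg bond order between the path's two ends. 10.3 kcal/mol up to the saddle point, -54.9 kcal/mol from end to end of the path. The saddle point in numbers: C8-C4 2.31 Å (bond order 0.29) and C2-N1 2.31 Å (bond order 0.25). On the mean the two forming bonds have come 27% of their way at the saddle point; the 34 steps of its class computed alike show a median of 26%, eight of ten between 25% and 27%: this step lies at the upper edge of that span, within a point of its end. Up to a reaction energy of -56.4 kcal/mol, their median, these steps make up the more downhill half, with saddle points at a median of 26%; the other half at 26%: within a point of each other: in this class the two halves do not part; this step is of the less downhill half. Its class beside two others computed alike, in the order of their median reaction energies; each gives that median and the median of how far the bonds have come at the saddle points: this step's own class, 34 steps: -56.4 kcal/mol, 26%; 43 steps of the kind a 1,3-dipolar cycloaddition of a nitrile oxide to an imine: -33.2 kcal/mol, 24%; 386 steps of the kind a cheletropic loss of carbon monoxide from a cyclic ketone to a diene: +28.9 kcal/mol, 58%. Eight of ten or more of the steps of this step's class keep within one point of its median; allow for as much on a next step of the class.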